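`Clc1cccc([N:1]=[N+:2]=[N-:6])c1.C[C:7](C)=[CH2:5]>>C[C:7]1(C)[N:1](c2cccc(Cl)c2)[N:2]=[N:6][CH2:5]1`

`C[N:1]=[N+:2]=[N-:6].C[C:7](C)=[CH2:5]>>C[N:1]1[N:2]=[N:6][CH2:5][C:7]1(C)C`

The pair shown is made of two reactions of a single class: from left to right as drawn, a 1,3-dipolar cycloaddition of an azide to an alkene each time.

One change between the two: N1 carries a 3-chlorophenyl group in the 3-chlorophenyl member and a methyl group in the methyl member. Left-hand side of each member: two separate molecules. One is the azide, a chain N1, N2, N6 with a formal plus charge on N2 and a formal minus charge on N6. The other is the alkene, with its double bond between C7 and C5. Right-hand side of each member: one molecule, a five-membered ring of N1, N2, N6, C5 and C7, with no formal charges on it. Bonds, told once for both members: two bonds form, N1-C7 and N6-C5. N1-N2 drops to a single bond, and C7-C5 drops to a single bond. Note to self on where the changed group is: directly on N1, one of the atoms whose bonds change, on both sides of the arrow. On the left-hand side N1 is the end of the azide chain, bonded to the group and to N2. On the right-hand side N1 is a ring atom, bonded to the group, to N2 and to C7.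

Only the kind of energy changes; level and medium stay B3LYP-D3(BJ)/def2-SVP and the gas phase; structures are not part of the comparison: reactants and products are those of B3LYP-D3(BJ)/def2-SVP, and so are the harmonic frequencies; one definition serves both members: right-hand side less left-hand side, taken between the separate, relaxed molecules of the two sides; reaction energies are ranked with their signs, the more negative being the lower, and not ranked at 1.0 kcal/mol or less apart; the conditions behind a free energy are an ideal gas at 1 atm for each molecule, and 298.15 K; two molecules end as one in both reactions: translation and rotation are given up for vibration, a loss of entropy that the free energy counts and the electronic energy does not.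

In electronic energy the 3-chlorophenyl member shows a reaction energy of -26.0 kcal/mol, the methyl member one of -27.8 kcal/mol; the two differ by 1.8 kcal/mol, with the methyl member the lower.

The 3-chlorophenyl member has a reaction energy of -9.1 kcal/mol in free energy, the methyl member one of -10.2 kcal/mol, so that the methyl member lies 1.1 kcal/mol lower.

On paper, the methyl member's reaction forwards and the 3-chlorophenyl member's backwards add up to an exchange, whose energy is the methyl member's reaction energy less the 3-chlorophenyl member's.

From electronic energy to free energy, +16.9 kcal/mol is the shift of the 3-chlorophenyl member's reaction energy and +17.6 kcal/mol that of the methyl member's; the difference between the two changes by 0.7 kcal/mol, from -1.8 kcal/mol to -1.1 kcal/mol.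

From 505 reactions of this class 490 pairs were formed and counted: 0.4 kcal/mol is the median size of a difference's change, 17.6 kcal/mol that of a reaction energy's shift; in eight pairs out of ten the change is 0.7 kcal/mol or less; 350 pairs can be ranked in electronic energy, and in free energy the ranking is unchanged in 320, reversed in 1 and lost, as too close, in 29; this pair is part of that count.

For one more pair from the class, no correction is applied: the difference in electronic energy is taken over in free energy, and eight times out of ten that misses by 0.7 kcal/mol or less; the ranking is kept in 320 of 350 ranked pairs; single reaction energies are shifted at least twice as much, 17.6 kcal/mol against 0.4 kcal/mol in the median; the 0.7 kcal/mol reflects how the differences scatter, not how accurate the harmonic treatment is.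

The rule, applied to this pair, misses by 0.7 kcal/mol, within the 0.7 kcal/mol allowed; the methyl member stays the lower member, in electronic energy and in free energy.

How often such an estimate holds was counted on some computed cases of the class; for further cases it may hold less often.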